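`C1CC1[C:7]([CH:8]=[C:2]=[O:4])=[O:9].CO[C:10]#[CH:1]`

You have two bonds to make here, O9-C1 and C2-C10, and you find their atoms in the reaction as drawn: `C1CC1[C:7]([CH:8]=[C:2]=[O:4])=[O:9].CO[C:10]#[CH:1]>>CO[c:10]1[c:2](=[O:4])[cH:8][c:7](C2CC2)[o:9][cH:1]1`. The step drawn here, read from left to right, is a [4+2] cycloaddition of an alpha-oxoketene with an alkyne to a 4H-pyran-4-one. What do you start from? On the left stands `[O:4]=[C:2]=[CH:8][C:7](=[O:9])C1CC1`, the alpha-oxoketene, and beside it `[CH:1]#[C:10]OC`, the alkyne. The alpha-oxoketene carries a cyclopropyl group on C7. What do you end with? One molecule, `CO[c:10]1[cH:1][o:9][c:7](C2CC2)[cH:8][c:2]1=[O:4]`, which has a six-membered ring with one oxygen atom in it. Which end of the alkyne goes where? C1, with its hydrogen, ends up on the carbonyl oxygen O9 of the alpha-oxoketene, and C10, with its methoxy group, ends up on the ketene carbon C2. C2 is the ketene carbon on the left and the ring's carbonyl carbon on the right, with O4 on it. Is any bond gone? No pair of bonded atoms comes apart in this drawing; what you see instead is a shift of bond orders. O9-C7 drops to a single bond, C7-C8 rises to a double bond, and C8-C2 drops to a single bond. C1-C10, a triple bond on the left, is a double bond on the right.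

The geometries, the harmonic frequencies and the energies all come from one level, B3LYP-D3(BJ)/def2-SVP in the gas phase; a reaction energy here is the product side's energy less the reactant side's, taken between the separate, relaxed molecules of the two sides; the class is one in which two molecules become one. In electronic energy the reaction energy is -65.0 kcal/mol, with zero-point energy -59.3 kcal/mol: this step's correction comes to +5.7 kcal/mol. The correction is a change in zero-point energy, the energy that every vibration keeps even at absolute zero: two molecules end as one, so free motion has turned into further vibrations, and the product side holds more zero-point energy. Over 22,029 computed steps of every class in which two molecules become one (up to 28 non-hydrogen atoms), the median correction is +4.5 kcal/mol, four in five from +3.4 kcal/mol to +5.6 kcal/mol; where no class is known, add 4.5 kcal/mol to the electronic reaction energy and keep a margin of 1.1 kcal/mol. That margin comes from the classes counted, most of them cycloadditions, and holds less often outside them. For the 277 steps counted in this class alone the correction has a median of +5.6 kcal/mol and spans +5.1 kcal/mol to +6.2 kcal/mol in four cases of five; this step lies inside that range. With the class known, add 5.6 kcal/mol to a further step's electronic reaction energy to get the one with zero-point energy, with a margin of 0.6 kcal/mol, as far as that range reaches from the median; both margins are on the correction between the two kinds of energy, neither on the level's own error. Here the rule by the count of molecules yields -60.5 kcal/mol and the calculation -59.3 kcal/mol: a gap of 1.2 kcal/mol, outside that rule's margin of 1.1 kcal/mol. With the class known, -65.0 kcal/mol plus 5.6 kcal/mol comes to -59.4 kcal/mol, which leaves 0.1 kcal/mol to the computed -59.3 kcal/mol, inside the class's margin of 0.6 kcal/mol; the nearer estimate is the class's.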